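`[CH2:4]=[N+:6]=[N-:9].c1coc(C[C:7]#[CH:3])n1>>c1coc(C[C:7]2=[CH:3][N:9]=[N:6][CH2:4]2)n1`

`CC(=O)[CH:4]=[N+:6]=[N-:9].c1coc(C[C:7]#[CH:3])n1>>CC(=O)[C@H:4]1[N:6]=[N:9][CH:3]=[C:7]1Cc1ncco1`

The two reactions drawn here belong to one class: read from left to right, each is a 1,3-dipolar cycloaddition of a diazo compound to an alkyne.

The hydrogen member and the acetyl member share one alkyne: a terminal triple bond C7-C3, with C3 carrying hydrogen and C7 carrying a methylene carbon that links it to an oxazole ring at the ring carbon between oxygen and nitrogen. They also share the diazo unit, the chain of C4, N6 and N9, drawn with a positive formal charge on N6 and a negative one on N9. Two bonds form in each reaction: C4-C7 and N9-C3. The triple bond C7-C3 becomes a double bond, and C4-N6 drops to a single bond. Every atom of both partners stays in the product. The one group that differs stands on C4, an atom that gains a bond: the hydrogen member has a hydrogen there, and the acetyl member has an acetyl group, its carbonyl carbon bonded directly to C4. Each product is a five-membered ring of C4, N6, N9, C3 and C7, in which N6 and N9 share a double bond and C7 bears the methylene link to the oxazole. In the product of the acetyl member, the four neighbours of C4 are hydrogen, the acetyl group, N6 and C7.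

Either member's barrier starts from the separated molecules; the level B3LYP-D3(BJ)/def2-SVP and the gas phase apply to every barrier here; both kinds of energy are computed on one set of geometries, optimised at B3LYP-D3(BJ)/def2-SVP, with the harmonic frequencies from there; a gap is called only where it is larger than 1.0 kcal/mol; the zero-point-corrected energy is the electronic energy plus the zero-point energy of the harmonic vibrations. The hydrogen member comes to a barrier of 11.9 kcal/mol in electronic energy, the acetyl member to one of 11.3 kcal/mol; at 0.6 kcal/mol apart the two are too close to call. In the zero-point-corrected energy one finds a barrier of 13.6 kcal/mol for the hydrogen member and of 12.4 kcal/mol for the acetyl member; between the two lies a gap of 1.2 kcal/mol, the acetyl member being the lower. From electronic energy to the zero-point-corrected energy the hydrogen member's barrier moves by +1.7 kcal/mol and the acetyl member's by +1.1 kcal/mol: the gap (the acetyl member's barrier less the hydrogen member's) goes from -0.6 kcal/mol to -1.2 kcal/mol and so moves by 0.6 kcal/mol. Over 327 counted pairs, made of 313 reactions of this class, barriers move by 1.1 kcal/mol in the median, gaps by 0.2 kcal/mol, each taken without its sign; in eight of ten pairs the gap moves by 0.3 kcal/mol at most; 226 of the pairs have a gap that is called in electronic energy: in the zero-point-corrected energy the order is kept in 219 of these, turned round in none and too close to call in 7; the count takes in this pair too. With a further pair of the class in view, carry the gap over from electronic energy to the zero-point-corrected energy unchanged and allow 0.3 kcal/mol, which covers eight cases of ten; a single barrier is another matter: its median move, 1.1 kcal/mol, is at least twice the gap's, 0.2 kcal/mol; none of these numbers says how accurate the harmonic treatment is. Here the gap moves by 0.6 kcal/mol, which is beyond the allowance of 0.3 kcal/mol; the order of the two is too close to call in electronic energy and called in the zero-point-corrected energy, with the acetyl member the lower.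

How often such an estimate holds was counted on some computed cases of the class; for further cases it may hold less often.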